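The bonds to be made and broken in `C[N:6](O)[CH:1](C)C.N[CH:8]=[O:3]>>C[N:6](O)[C@@H:8](N)[O:3][CH:1](C)C` are these: N6-C8 and C1-O3 form, C1-N6 breaks, and C8-O3 drops to a single bond. A class means here the same pattern of bonds that form, break or change their order, between the same elements; its members are steps of two public data sets, computed anew.

One reactant is a hydroxylamine whose nitrogen, N6, carries three groups: a hydroxy group, a methyl group and an isopropyl group. The isopropyl group is attached through its central carbon, C1, which bears two methyl groups and one hydrogen beside its bond to N6. Nitrogen N6 has no hydrogen of its own. The other reactant is formamide, in which C8 carries one hydrogen and an amino group and is doubly bonded to O3. Each molecule brings two reacting atoms to the step: C1 and N6 from the hydroxylamine, C8 and O3 from formamide. The bond between the two atoms of each pair is the one that is broken or reduced in order, and each atom takes a new partner from the other molecule: N6 binds C8, and O3 binds C1. At the saddle point the reacting atoms form a ring of four atoms, in the sequence C1, N6, C8, O3. Every hydrogen stays on the atom that carries it in the reactants, the hydroxy and amino hydrogens included. The methyl and hydroxy groups stay on N6, and the two methyl groups stay on C1. In the product the isopropyl group stands on O3 as an isopropoxy group, and C8 bears four different groups: its hydrogen, the amino group, O3 and N6. C8 is drawn there as a stereocentre of one configuration.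

On geometries from B3LYP-D3(BJ)/def2-SVP throughout: electronic energies in the gas phase, with barriers from the separated molecules. Between M06-2X/def2-TZVP and ωB97M-V/def2-TZVP this step's barrier moves by -1.9 kcal/mol: from 67.1 kcal/mol to 65.2 kcal/mol. That move has a median of -1.0 kcal/mol in its class (121 steps computed alike) and runs from -2.4 kcal/mol to -0.1 kcal/mol in eight of ten: this step lies inside that span. For a next step of this class computed alike: add the class's median to the barrier at M06-2X/def2-TZVP and allow for 1.4 kcal/mol: in eight of ten or more of these steps the sum lay that near the barrier at ωB97M-V/def2-TZVP. For this step the sum is 66.1 kcal/mol and the barrier at ωB97M-V/def2-TZVP 65.2 kcal/mol: 0.9 kcal/mol apart, within the allowance; with nothing added the two barriers lie 1.9 kcal/mol apart; this step is one of the 121 steps counted.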